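Notes to myself, two computed reactions. `C=[C:11]([C:14](C)=[O:2])[CH:6](C)C.[OH2:3]>>C=[C:11]([OH:3])[C:14](C)([OH:2])[CH:6](C)C` is the first reaction and `C[NH:5][C:1](=[O:9])[CH2:15]O>>C/[N:5]=[C:1]1\[O:9][C@H:15]1O.[H][H]` is the second reaction. Which has the higher barrier in electronic energy, the water addition with isopropyl shift on the unsaturated ketone or the release of a hydrogen molecule from the hydroxy amide, and how far apart do the two stand in free energy?

Start with the ketone, `C=[C:11]([C:14](C)=[O:2])[CH:6](C)C`. Its carbonyl carbon C14 holds O2 by a double bond, and a methyl group and C11 by single bonds. C11 is an alkene carbon: a double bond runs to a terminal methylene group, and its remaining single bond goes to C6, the carbon of an isopropyl group that carries one hydrogen and two methyl groups. The partner is a plain water molecule, `[OH2:3]`, with its oxygen O3 and one hydrogen here called H3.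

Now the product, `C=[C:11]([OH:3])[C:14](C)([OH:2])[CH:6](C)C`, atom by atom. C6-C11 breaks and C14-C6 forms, which carries the isopropyl group from the alkene carbon over to its neighbour. O3-H3 breaks, splitting the water molecule into two parts. C11-O3 forms, and the hydroxyl group that results takes the place the isopropyl group held on C11. O2-H3 forms on the old carbonyl oxygen, and C14-O2 drops to a single bond. That makes three bonds that form and two that break. The methyl group on C14, the methylene group on C11 and the two methyl groups of the isopropyl group appear unchanged on both sides. At the end the carbonyl group is gone. C14 has four single bonds, to O2, C6, C11 and its methyl group, and it is the carbon of a tertiary alcohol. C11 still holds the methylene group by its double bond and now bears a hydroxyl group; the unit is an enol. The reacting atoms form a ring of six atoms at the transition state.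

Turn to the second reaction. Its one reactant, `C[NH:5][C:1](=[O:9])[CH2:15]O`, is an amide. C1 is the carbonyl carbon, double-bonded to O9, with N5 on one side and C15 on the other. N5 bears a methyl group and the hydrogen H5. C15 bears a hydroxyl group and two hydrogens, one of them here called H15. The product side holds two species, `C/[N:5]=[C:1]1\[O:9][C@H:15]1O` and `[H][H]`. N5-H5 breaks and C15-H15 breaks, and H5-H15 forms: that is the hydrogen molecule. O9-C15 forms and closes a ring of three atoms, C1, O9 and C15. C1-O9 drops to a single bond, and N5-C1 rises to a double bond. What remains is a three-membered ring with one oxygen in it. C1 carries a double bond out of the ring to N5, which still has its methyl group, and C15 keeps its hydroxyl group and one hydrogen. Here too the reacting atoms form a ring of six atoms at the transition state.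

Now the two drawings next to each other. Each starts from a carbonyl group with a neighbouring carbon, and each ends with that carbonyl group gone: the carbon-oxygen double bond of the reactant is a single bond in the product. Each has a hydroxyl group in its product. They differ in much else. The first reaction takes atoms on, and every atom of the water molecule stays in the product. The second reaction gives atoms off, and its product side holds two species where the first has one. A carbon-carbon bond breaks and another forms in the first reaction, which rearranges the carbon skeleton; in the second reaction the carbon skeleton stays as it was, and the new ring closes through oxygen. The first product is an open chain, the second has its three-membered ring. The first product keeps a carbon-carbon double bond, the second ends with a carbon-nitrogen double bond.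

Counting what goes in and which atoms take part, two molecules go into the first reaction, one into the second reaction; in both a hydrogen is among the atoms whose bonds form or break.

The level is ωB97M-V/def2-TZVP on geometries from B3LYP-D3(BJ)/def2-SVP in the gas phase throughout; the first reaction's barriers are counted from the separated molecules, the second's from the minimum at the reactant end of the path. Zero-point and thermal terms come from a frequency calculation at B3LYP-D3(BJ)/def2-SVP, at 298.15 K.

For the first reaction, in kcal/mol: 80.3 in electronic energy, 79.9 with zero-point energy, 78.9 as an enthalpy, 90.0 as a free energy (harmonic, 1 atm), 88.0 as a free energy (low modes after Grimme, 1 M).

The barrier of the second reaction, kind by kind, in kcal/mol: 95.0 (electronic energy), 88.4 (with zero-point energy), 88.4 (enthalpy), 88.6 (free energy, harmonic, 1 atm), 88.5 (free energy, low modes after Grimme, 1 M).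

Moving the standard state from 1 atm to 1 M lowers the free-energy barrier by 1.9 kcal/mol at 298.15 K (RT ln 24.46) where two molecules become one saddle point, as in the first reaction, and leaves it as it is where one species goes in, as in the second reaction. The low modes' treatment after Grimme moves the first reaction's barrier by -0.1 and the second's by -0.1 kcal/mol in the last step, apart from the standard state.

Set the ketone with its water beside the amide on its own: in electronic energy the second reaction's barrier is the higher by 14.7 kcal/mol; in free energy (low modes after Grimme, 1 M) the two lie within 1.0 kcal/mol of each other: the gap has closed to within that mark.

One reaction joins two molecules and moves an isopropyl group; the other splits off a hydrogen molecule and closes a three-membered ring. Step by step, the first reaction's barrier less the second's changes by +6.2 with zero-point energy, by -1.0 on the way to enthalpy, by +10.9 on the way to free energy and by -1.9 kcal/mol in the last step: together +14.2 kcal/mol, from -14.7 kcal/mol in electronic energy to -0.5 kcal/mol in free energy (low modes after Grimme, 1 M). No step moves the gap as far as the step to free energy; what the step to free energy gives, the last step takes back in part.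

With the ketone and water on one side and the amide on the other, going from enthalpy to free energy (harmonic, 1 atm) moves the first reaction's barrier by +11.1 and the second reaction's by +0.2 kcal/mol: the first reaction's step is the higher by 10.9 kcal/mol.

The ketone and the water molecule become one structure at the saddle point. Of the first reaction's step of +11.1 kcal/mol from enthalpy to free energy (harmonic, 1 atm), translation gives +10.2, rotation +2.9, the vibrations -2.0 kcal/mol.

The amide is one molecule at the start and still one structure at its saddle point. The second reaction's step from enthalpy to free energy (harmonic, 1 atm), +0.2 kcal/mol, by its parts: 0.0 from translation, 0.0 from rotation, +0.2 kcal/mol from vibrations.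

Reading both drawings for whole molecules, translation and rotation, the motion of whole molecules, move the first reaction's barrier by +13.1 and the second reaction's by 0.0 kcal/mol: in the first reaction the vibrations give back a part of what the lost motion costs.

For this pair, two molecules going in on one side and one on the other, the step from enthalpy to free energy is the higher for the reaction from two molecules, as in 100 of 100 pairs of this kind.

Where two molecules must meet, the saddle point has less freedom of motion than the separate molecules; the entropy lost, times the temperature, adds to the free-energy barrier.

Returning to the amide and to the ketone with its water, with zero-point energy the second reaction's barrier changes by -6.6 and the first reaction's by -0.4 kcal/mol: the lower step, by 6.2 kcal/mol, is the second reaction's.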